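The bonds to be made and broken are read from the reaction `N#Cc1cccc([C:2]2=[C:1](C(F)(F)F)[CH2:7][N:4]=[N:8][CH2:6]2)c1>>N#Cc1cccc([C:2]([C:1](C(F)(F)F)=[CH2:7])=[CH2:6])c1.[N:4]#[N:8]`: C7-N4 and C6-N8 break, and no bond forms between atoms that start apart. The reactant holds a six-membered ring. Going round it, C2 is joined to C1, C1 to C7, C7 to N4, N4 to N8, N8 to C6, and C6 back to C2. C1 carries the trifluoromethyl group, and C2 carries the benzene ring with its cyano group. With both carbon-nitrogen bonds gone, N4 and N8 leave as dinitrogen, and the link between them, drawn double in the ring, is drawn triple in the free molecule. On the carbon side, C7-C1 rises to a double bond, C2-C6 rises to a double bond, and C1-C2 drops to a single bond. C7 and C6 end as the two methylene ends of the new chain.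

The step drawn here, read from left to right, is a retro-Diels-Alder loss of dinitrogen from a 3,6-dihydropyridazine to a diene.

The saddle point and the minima on both sides were optimised at B3LYP-D3(BJ)/def2-SVP in gas phase. M06-2X/6-31G(d) and ωB97X-D/def2-TZVP enter as single points on those same structures. How high is the saddle point above the reactant? How far does that number differ from level to level? What energy separates the reactant from the products?

For the energies that follow, unless something else is named, an energy here is an electronic energy at B3LYP-D3(BJ)/def2-SVP in the gas phase, and a barrier is counted from the reactant at its lowest located minimum.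

The differences between levels come first. In electronic energy in the gas phase, the change from B3LYP-D3(BJ)/def2-SVP to M06-2X/6-31G(d)//B3LYP-D3(BJ)/def2-SVP raises the barrier, counted from the reactant at its lowest located minimum, by 2.1 kcal/mol. For the remaining level, in electronic energy in the gas phase, the change from B3LYP-D3(BJ)/def2-SVP to ωB97X-D/def2-TZVP//B3LYP-D3(BJ)/def2-SVP raises the barrier, counted from the reactant at its lowest located minimum, by 3.3 kcal/mol.

The barriers themselves are the next question. Keeping the structures of the saddle point and of the minima on both sides as B3LYP-D3(BJ)/def2-SVP gave them, the barrier in electronic energy above the reactant at its lowest located minimum in the gas phase is 10.3 kcal/mol at B3LYP-D3(BJ)/def2-SVP, 12.4 kcal/mol at M06-2X/6-31G(d) and 13.6 kcal/mol at ωB97X-D/def2-TZVP.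

The last question concerns the products, the diene `C=C(C(=C)C(F)(F)F)c1cccc(C#N)c1` and dinitrogen `N#N`. Set against the reactant, the step carries a -29.9 kcal/mol reaction energy in electronic energy between the separate, relaxed molecules of the two sides at B3LYP-D3(BJ)/def2-SVP in the gas phase. The same two sides are separated by a -31.4 kcal/mol reaction energy in electronic energy between the separate, relaxed molecules of the two sides at M06-2X/6-31G(d)//B3LYP-D3(BJ)/def2-SVP in the gas phase. The third value for the step is a -34.5 kcal/mol reaction energy in electronic energy between the separate, relaxed molecules of the two sides at ωB97X-D/def2-TZVP//B3LYP-D3(BJ)/def2-SVP in the gas phase.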